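The groups at the reacting atoms can be read off the drawn reaction: `[nH]1c(=O)c(ccc1)-c1[c:5]c(N(C(=O)c2ccc(cc2)NS(=O)(C)=O)C[CH:1]=[CH2:2])c(c(c1)C(C)(C)C)OC>>CC(C)(c1cc(-c2c([nH]ccc2)=O)[c:5]2[CH2:2][CH:1]CN(C(=O)c3ccc(cc3)NS(=O)(=O)C)c2c1OC)C`. C5 is the radical centre on the aryl ring. One neighbour of C5 bears the pyridone ring, and the other bears the amide nitrogen. Beyond that nitrogen-bearing carbon stands the carbon with the methoxy group. The nitrogen carries the aroyl group and the allyl group, in which C1 is the inner alkene carbon and C2 the terminal methylene. One bond forms, C2-C5, and C2-C1 becomes single. The step is an attack of an aryl radical on an allyl group that makes a six-membered ring.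

The forecaster reasoned that an aryl radical was very reactive and poorly stabilised. It expected the exchange of a pi bond for a stronger sigma bond to give an early transition state. The forecaster thought that the tether would have to bend for C2 to reach the radical orbital. The forecaster argued that the twisted amide would also demand rotation around the aryl-nitrogen bond. The forecaster judged that these demands should put the barrier somewhat above that of an unconstrained aryl radical addition. The forecaster concluded that an early transition state should give a long forming bond. The ring constraint should shorten it slightly.

Energies and coordinates rest on the neural network potential OrbMol v2. Throughout, gas-phase electronic energy is meant, counted from the minimum on the reactant side. The alkene of the reactant shows C2-C1 at 1.32 Å at the path's reactant end. The optimised transition state has C2-C5 at 2.33 Å at the transition state and a C2-C1 distance of 1.35 Å at the saddle. The forecast of 2.30 Å for C2-C5 proved 0.03 Å too short. The product has C2-C5 of length 1.51 Å at the end of the path and a C2-C1 distance of 1.49 Å at the product end of the path. Energetically, the step has a barrier of 4.7 kcal/mol. The blind forecast of 7.0 kcal/mol for the barrier lay 2.3 kcal/mol too high. Overall, the calculation finds a reaction energy of -37.8 kcal/mol between the path's two minima. The path was traced from a single initial conformer. The potential mimics ωB97M-V in def2-TZVPD.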